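The starting structure, `COC(=O)O[C:1]1=[CH:8][CH:4]=[CH:9][C@H:3]1[SiH3:5]`, is a five-membered carbon ring with a carbonate group and a silyl group on it. The silyl group sits on C3, the saturated ring carbon, which also bears a hydrogen. One ring neighbour of C3, namely C1, carries the carbonate oxygen. The other neighbour, C9, carries a hydrogen. The two double bonds of the ring are C1-C8 and C4-C9.

Where can the silicon go? It can move to either neighbour of C3, and Si5-C3 breaks on both paths. Path 2 sends it to C1, as in `COC(=O)O[C:1]1=[CH:8][CH:4]=[CH:9][C@H:3]1[SiH3:5]>>COC(=O)O[C@:1]1([SiH3:5])[CH:8]=[CH:4][CH:9]=[CH:3]1`. Here Si5-C1 forms, C3-C9 and C8-C4 rise to double bonds, and C1-C8 and C4-C9 drop to single bonds. The product of this path is `COC(=O)O[C:1]1([SiH3:5])[CH:8]=[CH:4][CH:9]=[CH:3]1`. Path 1 sends it to C9, as in `COC(=O)O[C:1]1=[CH:8][CH:4]=[CH:9][C@H:3]1[SiH3:5]>>COC(=O)O[C:1]1=[CH:3][C@H:9]([SiH3:5])[CH:4]=[CH:8]1`. Here Si5-C9 forms, C3-C1 and C4-C8 rise to double bonds, and C9-C4 and C8-C1 drop to single bonds. The product of this path is `COC(=O)OC1=C[C@H]([SiH3])C=C1`.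

What should separate the two paths? The forecaster reasoned that the intrinsic cost of the shift would be the same for both. Path 2 would build a carbon that holds the silyl group and the oxygen at once. The silicon would have to come in beside the carbonate group, and the carbonate oxygen would have to bend out of the ring plane. The forecaster thought that the oxygen would also work against the new bond at C1. The product of path 2 would lose the conjugation between the carbonate and the diene, while the carbonate of path 1 should stay conjugated. The forecaster expected that path 1 would have the lower barrier, and it judged that the gap would come from a penalty on path 2.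

The level is ωB97M-V/def2-TZVP//B3LYP-D3(BJ)/def2-SVP in the gas phase and the energies are given in electronic energy, unless something else is named; a barrier is counted from the reactant at its lowest located minimum. The blind forecast that path 1 would have the lower barrier holds: the barrier in electronic energy above the reactant at its lowest located minimum at ωB97M-V/def2-TZVP//B3LYP-D3(BJ)/def2-SVP in the gas phase on path 2, 14.6 kcal/mol, is higher than that on path 1, 13.5 kcal/mol. The blind forecast of 3.0 kcal/mol for the gap by which path 1 would lie below the other, both barriers taken in electronic energy above the reactant at its lowest located minimum at ωB97M-V/def2-TZVP//B3LYP-D3(BJ)/def2-SVP in the gas phase, came out 1.9 kcal/mol too large, which counts as a hit.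

What do the two transition states look like? The bond orders are of Wiberg's kind, in the IAO basis, at B3LYP-D3(BJ)/def2-SVP. On path 2 the silicon spans C3 and C1. Si5-C1 at the transition state of path 2, 2.18 Å, is shorter than Si5-C3, 2.22 Å. Si5-C1 has covered 53% of the way to its product bond order at the transition state of path 2, and Si5-C3 has covered 57% of the way to its product bond order. Si5-C3 and Si5-C1 are about equally far along at the transition state of path 2.

On path 1 the silicon spans C3 and C9. Si5-C9 at the transition state of path 1, 2.17 Å, and Si5-C3, 2.16 Å, are about the same. Si5-C9 has covered 49% of the way to its product bond order at the transition state of path 1, and Si5-C3 has covered 51% of the way to its product bond order. Si5-C3 and Si5-C9 are about equally far along at the transition state of path 1. Placed on the way from reactant to product, the transition state is central in both paths.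

Now the two barriers side by side. Path 1 is favoured over path 2, of the paths computed, and the barrier in electronic energy above the reactant at its lowest located minimum at ωB97M-V/def2-TZVP//B3LYP-D3(BJ)/def2-SVP in the gas phase of path 1 lies 1.1 kcal/mol below that of path 2.

Where do the two transition states differ? Both paths break Si5-C3, and that bond is the place to compare them. Si5-C3 at the transition state of path 1, 2.16 Å, is shorter than that bond at the transition state of path 2, 2.22 Å, and the share of its change in bond order that Si5-C3 has made at the transition state of path 2, 57%, is larger than that at the transition state of path 1, 51%.

What about the two products? Path 1 leaves the carbonate oxygen on C1 as a double-bonded ring carbon. Path 2 puts the silicon and the oxygen on C1 as a saturated ring carbon. For the whole step, the reaction energy in electronic energy between the separate, relaxed molecules of the two sides at ωB97M-V/def2-TZVP//B3LYP-D3(BJ)/def2-SVP in the gas phase on path 1, -0.7 kcal/mol, is lower than that on path 2, 6.7 kcal/mol.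

The two barriers also stand side by side at the geometry's own level, where the barrier in electronic energy above the reactant at its lowest located minimum at B3LYP-D3(BJ)/def2-SVP in the gas phase on path 2, 16.5 kcal/mol, is higher than that on path 1, 15.1 kcal/mol.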